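Start with the drawing, `CC(C)(C1CC1)[C:7]#[CH:6].C[BH:8]C>>CC(C)(C1CC1)[C:7](=[CH2:6])[B:8](C)C`: a terminal alkyne whose inner carbon C7 is attached to a carbon carrying two methyl groups and a cyclopropyl group, and a boron atom B8 carrying two methyl groups and the hydrogen H8. As drawn, from left to right, this step is a hydroboration of an alkyne by a free monomeric borane, boron and hydrogen adding to one side over four centres. Note to self, the partners one at a time. The alkyne is `[CH:6]#[C:7]C(C)(C)C1CC1`: C6 is the chain end and has one hydrogen of its own, while C7 has none. The neighbour of C7 has four carbon neighbours and no hydrogen at all. The borane is `C[BH:8]C`: B8 has three bonds, and neither molecule carries a formal charge as drawn. Now the bond changes, by label. C7-B8 forms, joining boron to the inner alkyne carbon. C6-H8 forms, putting the hydrogen from boron on the chain end. B8-H8 breaks. The product is `[CH2:6]=[C:7]([B:8](C)C)C(C)(C)C1CC1`: C7-C6, triple in the alkyne, is a double bond here, C7 now bears boron, C6 is a methylene end with two hydrogens, and B8 bears C7 and its two methyl groups. The two barriers are taken from the separated molecules; one level serves throughout, B3LYP-D3(BJ)/def2-SVP, for geometries and harmonic frequencies too; free energies are for ideal gases at 1 atm each, 298.15 K; in this class two molecules meet at the saddle point. A free energy of activation holds more than the electronic barrier: the changes in zero-point energy and thermal enthalpy, and the entropy change times minus the temperature. For this step the calculation gives 2.5 kcal/mol in electronic energy and 17.6 kcal/mol in free energy: its correction is +15.1 kcal/mol. The entropy term alone comes to +13.6 kcal/mol: at the saddle point two molecules move as one unit, and free motion has turned into vibration. 76 steps of the class are counted: their median correction is +13.5 kcal/mol, and four of five run from +10.9 kcal/mol to +14.5 kcal/mol; this step's correction lies over that range. For a further step of the class: its electronic barrier plus 13.5 kcal/mol, margin 2.6 kcal/mol: enough in at least four of five counted steps. Applied here the rule yields 16.0 kcal/mol, the calculation 17.6 kcal/mol; that leaves 1.6 kcal/mol, which is inside the margin; the margin is the greater distance from the median to an end of the range, so a step past the end nearer the median may still fall inside it.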